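Which of the four ways of joining `C=CC(=C)C` and `C=C(Br)C=O` has the lowest barrier?

Good question, and it helps to begin with the drawings, before any energy comes in. In the diene `C[C:7]([CH:4]=[CH2:2])=[CH2:6]` the four-carbon chain runs C2, C4, C7, C6. The methyl group sits on C7, an inner carbon of that chain, right next to the terminus C6. The other terminus, C2, lies two bonds away from the methyl-bearing carbon, with C4 in between. In `O=C[C:1](Br)=[CH2:8]` the reacting double bond is C1-C8. C1 carries two groups, a bromine atom and the aldehyde group, while C8 is a bare methylene end. The two ends of the diene are therefore different, and the two ends of the other partner are different as well.

Two ends can meet two ends in two ways. If C2 bonds to C1, then C6 must bond to C8: C2-C1 and C6-C8 form, and C7 and C1 end up across the ring from each other. These are the para paths. The exo para path gives `C[C:7]1=[CH:4][CH2:2][C@@:1](Br)(C=O)[CH2:8][CH2:6]1`, and the endo para path gives `C[C:7]1=[CH:4][CH2:2][C@:1](Br)(C=O)[CH2:8][CH2:6]1`. If instead C2-C8 and C6-C1 form, we are on the meta paths. The endo meta path gives `C[C:7]1=[CH:4][CH2:2][CH2:8][C@@:1](Br)(C=O)[CH2:6]1`, and the exo meta path gives `C[C:7]1=[CH:4][CH2:2][CH2:8][C@:1](Br)(C=O)[CH2:6]1`. Within each pair, para or meta, the products are drawn as mirror images, but the hand is arbitrary: each path gives both enantiomers. Whichever pairing forms, the rest of the bond changes are shared: C4-C7 rises to a double bond, and C2-C4, C7-C6 and C1-C8 each drop to a single bond. On all four paths the reacting atoms form a ring of six atoms at the transition state, and on all four the aldehyde's carbonyl group is s-cis to the reacting double bond C1-C8.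

What would one expect from the structures alone? The forecaster reasoned that the polarisation of the two partners would settle which ends join. It reasoned that the methyl group on C7 would push electron density to C2, which is probably a mistake, as a methyl group there mainly enriches the adjacent terminus, C6. It thought that the aldehyde group and the bromine atom would make C8 the electrophilic end. The forecaster judged that the pairing of C2 with C1 and C6 with C8 would be the better match overall. It expected that the meta paths would lie above the para paths. The forecaster expected that the exo path would come slightly below the endo path within each pair, and that this gap would be smaller than the one between para and meta.

Barriers are counted from the separated molecules; unless something else is named they are given in electronic energy, in the gas phase, at ωB97M-V/def2-TZVP//B3LYP-D3(BJ)/def2-SVP. On the ordering of the four paths, the blind forecast that the barriers would rise in the order the exo para path, the endo para path, the exo meta path and the endo meta path does not hold: in rising order of the barrier in electronic energy above the separated molecules at ωB97M-V/def2-TZVP//B3LYP-D3(BJ)/def2-SVP in the gas phase: the endo para path, 14.5 kcal/mol, and the endo meta path, 15.1 kcal/mol, about the same; the exo para path, 16.4 kcal/mol, and the exo meta path, 17.0 kcal/mol, about the same.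

Now let us look inside each transition state and ask how far the two new bonds have come. Bond orders are Wiberg bond orders in the IAO basis, at B3LYP-D3(BJ)/def2-SVP. In the calculation, the transition state is early in all four paths.

Start with the exo para path: C2-C1 has made 17% of its change in bond order at the transition state of the exo para path, while C6-C8 has made 48% of its change in bond order. C6-C8 is further along than C2-C1 at the transition state of the exo para path, and this structure has a synchronicity of 0.51 at the transition state of the exo para path.

Its endo partner comes next: C2-C1 has made 14% of its change in bond order at the transition state of the endo para path, while C6-C8 has made 49% of its change in bond order. Read bond against bond, at the transition state of the endo para path, C6-C8 is further along than C2-C1, and the computed structure has a synchronicity of 0.45 at the transition state of the endo para path.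

On the meta side the pairing of atoms changes. Here C2-C8 has made 49% of its change in bond order at the transition state of the endo meta path, while C6-C1 has made 16% of its change in bond order. Put as a contrast, at the transition state of the endo meta path, C6-C1 is less advanced than C2-C8, with a synchronicity of 0.50 at the transition state of the endo meta path.

The last structure is the exo meta one: C2-C8 has made 48% of its change in bond order at the transition state of the exo meta path, while C6-C1 has made 19% of its change in bond order. C2-C8 is further along than C6-C1 at the transition state of the exo meta path, with a synchronicity of 0.57 at the transition state of the exo meta path.

Back to your question, then. For the two endo paths, the barrier in electronic energy above the separated molecules at ωB97M-V/def2-TZVP//B3LYP-D3(BJ)/def2-SVP in the gas phase of the endo para path and that of the endo meta path lie 0.6 kcal/mol apart, which counts as about the same. The endo para path and the endo meta path lie too close to name a winner. Within the para pair, the barrier in electronic energy above the separated molecules at ωB97M-V/def2-TZVP//B3LYP-D3(BJ)/def2-SVP in the gas phase of the exo para path lies 1.9 kcal/mol above that of the endo para path. Across both changes of pairing and shape, the barrier in electronic energy above the separated molecules at ωB97M-V/def2-TZVP//B3LYP-D3(BJ)/def2-SVP in the gas phase of the exo meta path lies 2.5 kcal/mol above that of the endo para path. The four paths have between them a range of 2.5 kcal/mol between the lowest and the highest value of the barrier in electronic energy above the separated molecules at ωB97M-V/def2-TZVP//B3LYP-D3(BJ)/def2-SVP in the gas phase in the series.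

And the products? In rising order of the reaction energy in electronic energy between the separate, relaxed molecules of the two sides at ωB97M-V/def2-TZVP//B3LYP-D3(BJ)/def2-SVP in the gas phase: the endo para path, -49.9 kcal/mol, and the exo para path, -49.9 kcal/mol, and the endo meta path, -49.7 kcal/mol, and the exo meta path, -49.7 kcal/mol, about the same.

Each path also carries a second computed barrier, which you can set beside the first. The endo para path has a barrier of 6.4 kcal/mol in electronic energy above the separated molecules at B3LYP-D3(BJ)/def2-SVP in the gas phase on the endo para path. The endo meta path has a barrier of 6.9 kcal/mol in electronic energy above the separated molecules at B3LYP-D3(BJ)/def2-SVP in the gas phase on the endo meta path. The exo para path has a barrier of 8.3 kcal/mol in electronic energy above the separated molecules at B3LYP-D3(BJ)/def2-SVP in the gas phase on the exo para path. The exo meta path has a barrier of 9.1 kcal/mol in electronic energy above the separated molecules at B3LYP-D3(BJ)/def2-SVP in the gas phase on the exo meta path.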